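Notes to self on the azide plus enal cycloaddition. Start with what the drawings show. The azide `CC(C)(C)[N:3]=[N+:8]=[N-:2]` carries a tert-butyl group on N3; N8 is the middle nitrogen with the formal positive charge, and N2 is the terminal nitrogen with the formal negative charge. The alkene partner `C/[CH:4]=[CH:5]/C=O` has a methyl group on C4 and the aldehyde group on C5, and the two sit trans across the double bond as drawn. In the product `CC(C)(C)[N:3]1[N:8]=[N:2][C@H:5](C=O)[C@H:4]1C` the substituted nitrogen N3 is attached to the methyl-bearing carbon C4, and the terminal nitrogen N2 is attached to C5, the carbon next to the aldehyde.

Bookkeeping of bonds: N3-C4 forms and N2-C5 forms, two new bonds. C4-C5 and N3-N8 each drop to a single bond. Both formal charges of the azide are gone in the product, which is a ring of five atoms as drawn, with the tert-butyl group and the methyl group on neighbouring ring atoms.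

At the saddle point the reacting atoms N3, N8, N2, C5 and C4 form a ring of five atoms, and the aldehyde carbonyl group is s-cis to the reacting C4-C5 double bond. The saddle point and the minima on both sides were optimised at B3LYP-D3(BJ)/def2-SVP; every other level below is a single point on those geometries.

Questions to keep open while reading on. How high is the barrier at the geometry's own level? How does the number differ when the dispersion term is left out, when the basis set is changed, when another functional is used? And what does each level say about the reaction energy?

Convention for everything that follows: energies are given in electronic energy at B3LYP-D3(BJ)/def2-SVP in the gas phase, unless something else is named, and a barrier is counted from the separated molecules. At the geometry's own level the approach of the two molecules costs a 10.0 kcal/mol barrier in electronic energy above the separated molecules at B3LYP-D3(BJ)/def2-SVP in the gas phase. The ring closure comes with a -21.3 kcal/mol reaction energy in electronic energy between the separate, relaxed molecules of the two sides at B3LYP-D3(BJ)/def2-SVP in the gas phase.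

Same functional with the dispersion term taken out: on the same geometries the calculation has a 19.1 kcal/mol barrier in electronic energy above the separated molecules at B3LYP/def2-SVP//B3LYP-D3(BJ)/def2-SVP in the gas phase. On the dispersion term itself, at B3LYP-D3(BJ)/def2-SVP, in electronic energy, the D3(BJ) dispersion term lowers the barrier, counted from the separated molecules, by 9.2 kcal/mol. The reaction energy there is a -12.5 kcal/mol reaction energy in electronic energy between the separate, relaxed molecules of the two sides at B3LYP/def2-SVP//B3LYP-D3(BJ)/def2-SVP in the gas phase.

Next the other basis set, dispersion term kept. I find a 15.6 kcal/mol barrier in electronic energy above the separated molecules at B3LYP-D3(BJ)/def2-TZVP//B3LYP-D3(BJ)/def2-SVP in the gas phase. As a shift, going from B3LYP-D3(BJ)/def2-SVP to B3LYP-D3(BJ)/def2-TZVP//B3LYP-D3(BJ)/def2-SVP, in electronic energy in the gas phase, raises the barrier, counted from the separated molecules, by 5.6 kcal/mol. For the two sides this level has a -13.7 kcal/mol reaction energy in electronic energy between the separate, relaxed molecules of the two sides at B3LYP-D3(BJ)/def2-TZVP//B3LYP-D3(BJ)/def2-SVP in the gas phase.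

Now the other functionals. One of them yields a 14.2 kcal/mol barrier in electronic energy above the separated molecules at PBE0-D3(BJ)/def2-TZVP//B3LYP-D3(BJ)/def2-SVP in the gas phase. Against the home level, going from B3LYP-D3(BJ)/def2-SVP to PBE0-D3(BJ)/def2-TZVP//B3LYP-D3(BJ)/def2-SVP, in electronic energy in the gas phase, raises the barrier, counted from the separated molecules, by 4.3 kcal/mol. Its product side comes out as a -23.2 kcal/mol reaction energy in electronic energy between the separate, relaxed molecules of the two sides at PBE0-D3(BJ)/def2-TZVP//B3LYP-D3(BJ)/def2-SVP in the gas phase.

The remaining level has a 12.9 kcal/mol barrier in electronic energy above the separated molecules at ωB97X-D/def2-SVP//B3LYP-D3(BJ)/def2-SVP in the gas phase. Its reaction energy entry is a -29.0 kcal/mol reaction energy in electronic energy between the separate, relaxed molecules of the two sides at ωB97X-D/def2-SVP//B3LYP-D3(BJ)/def2-SVP in the gas phase. For the barrier, going from B3LYP-D3(BJ)/def2-SVP to ωB97X-D/def2-SVP//B3LYP-D3(BJ)/def2-SVP, in electronic energy in the gas phase, raises the barrier, counted from the separated molecules, by 2.9 kcal/mol.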